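`CC[C:6]#[N+:4][CH2-:9].C/[CH:8]=[N:3]/C`

Take the two molecules as drawn. In one, C6 carries an ethyl group and is triply bonded to N4, which bears the formal positive charge. N4 is joined to C9, a methylene end with the formal negative charge. In the other, C8 carries a methyl group and a hydrogen and is doubly bonded to N3, which carries a methyl group of its own. Written as one line, the reaction is `CC[C:6]#[N+:4][CH2-:9].C/[CH:8]=[N:3]/C>>CC[C:6]1=[N:4][CH2:9][N:3](C)[C@@H:8]1C`.

The step drawn here, read from left to right, is a 1,3-dipolar cycloaddition of a nitrile ylide to an imine.

The labels name what must change. Two bonds form, C6-C8 and C9-N3. C8-N3 drops to a single bond, and C6-N4 drops from a triple to a double bond. The product holds a ring of five atoms.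

How high is the saddle point between these two molecules and that ring? And does one number answer this, or does the answer depend on the kind of energy quoted?

A convention has to come before any height: energies are given in electronic energy at ωB97M-V/def2-TZVP//B3LYP-D3(BJ)/def2-SVP in the gas phase, unless something else is named, and a barrier is counted from the separated molecules. On that footing, the step has a barrier of 6.7 kcal/mol in electronic energy above the separated molecules at ωB97M-V/def2-TZVP//B3LYP-D3(BJ)/def2-SVP in the gas phase.

What happens once the vibrations enter the count? With zero-point energy included, the calculation gives a barrier of 8.1 kcal/mol in electronic energy with zero-point energy above the separated molecules at ωB97M-V/def2-TZVP//B3LYP-D3(BJ)/def2-SVP in the gas phase.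

And the enthalpy? The climb comes out as a barrier of 7.5 kcal/mol in enthalpy above the separated molecules at ωB97M-V/def2-TZVP//B3LYP-D3(BJ)/def2-SVP in the gas phase. Going from electronic energy to enthalpy at B3LYP-D3(BJ)/def2-SVP in the gas phase moves the barrier, counted from the separated molecules, by 0.8 kcal/mol, which counts as about the same.

The next kind of energy is the one that enters rate theory. The free energy of activation is the difference in free energy between the transition state and the reactants, the quantity that appears in the exponent of the rate constant in transition-state theory.

For this step, the computed value is a barrier of 20.2 kcal/mol in free energy (harmonic, 1 atm) above the separated molecules at ωB97M-V/def2-TZVP//B3LYP-D3(BJ)/def2-SVP in the gas phase. Going from electronic energy to free energy (harmonic, 1 atm) at B3LYP-D3(BJ)/def2-SVP in the gas phase raises the barrier, counted from the separated molecules, by 13.5 kcal/mol.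

What does the treatment of the low modes do to that figure? Changing it gives a barrier of 20.7 kcal/mol in free energy (low modes after Grimme, 1 atm) above the separated molecules at ωB97M-V/def2-TZVP//B3LYP-D3(BJ)/def2-SVP in the gas phase.

What remains is the standard state. Changing the reference concentration under the harmonic treatment gives a barrier of 18.3 kcal/mol in free energy (harmonic, 1 M) above the separated molecules at ωB97M-V/def2-TZVP//B3LYP-D3(BJ)/def2-SVP in the gas phase. The other treatment of the low modes, at that concentration, gives a barrier of 18.8 kcal/mol in free energy (low modes after Grimme, 1 M) above the separated molecules at ωB97M-V/def2-TZVP//B3LYP-D3(BJ)/def2-SVP in the gas phase.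

Where does the step lead? The path ends with a reaction energy of -56.0 kcal/mol in electronic energy between the minima at the two ends of the path at B3LYP-D3(BJ)/def2-SVP in the gas phase. The step also shows a reaction energy of -62.9 kcal/mol in electronic energy between the minima at the two ends of the path at ωB97M-V/def2-TZVP//B3LYP-D3(BJ)/def2-SVP in the gas phase.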